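On the left of `C1COC([S@:1]([S:7][CH3:2])=[O:8])O1>>[CH2:2]=[S:7].C1COC([S:1][OH:8])O1`, S1 carries three groups: O8, drawn with a double bond; S7; and the carbon of a saturated five-membered ring, which stands between the two ring oxygens. S1 is drawn with a defined configuration. S7 links S1 to a methyl group, whose carbon is C2 and one of whose hydrogens is H2. The step drawn here, read from left to right, is a syn elimination of a thiosulfinate over five centres, giving a thiocarbonyl compound and a sulfenic acid. The H2-C2 and S7-S1 bonds break, and the H2-O8 bond forms. C2-S7 rises to a double bond, giving `[CH2:2]=[S:7]`, in which S7 bears only C2 and C2 is a methylene end. In `[OH:8][S:1]C1OCCO1`, S1 is joined to O8 by a single bond, and O8 bears the former H2. One level throughout, B3LYP-D3(BJ)/def2-SVP, gas phase, geometries and harmonic frequencies included; in this class one molecule passes through the saddle point; each barrier is taken from the reactant at its lowest located minimum. The energy that vibrations keep at absolute zero, the zero-point energy, differs between starting point and saddle point: that difference is added to the electronic barrier. A correction of -3.3 kcal/mol leads from this step's barrier of 19.4 kcal/mol in electronic energy to 16.1 kcal/mol with zero-point energy. 96 of this class's steps give a median correction of -3.5 kcal/mol; their middle four fifths span -3.9 kcal/mol to -3.3 kcal/mol; the step told here lies at the upper end of that range. A margin of 0.4 kcal/mol around the electronic barrier less 3.5 kcal/mol took in at least four in five of these steps: keep it for a further step. 19.4 kcal/mol less 3.5 kcal/mol leaves 15.9 kcal/mol; computed: 16.1 kcal/mol; the gap, 0.2 kcal/mol, lies inside the margin. Oxidised sulfur needs a larger basis than def2-SVP. This step's electronic barrier is better taken from ωB97M-V/def2-TZVP, which on the same geometries gives 30.2 kcal/mol.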